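`Br[C:8]#[N+:2][O-:5].C[C:9](C)=[S:4]>>C[C:9]1(C)[O:5][N:2]=[C:8](Br)[S:4]1` and `[CH:8]#[N+:2][O-:5].C[C:9](C)=[S:4]>>C[C:9]1(C)[O:5][N:2]=[CH:8][S:4]1`

One class holds both reactions shown: taken from left to right as drawn, either one is a 1,3-dipolar cycloaddition of a nitrile oxide to a thiocarbonyl group.

The bromo member and the hydrogen member have the same thiocarbonyl compound on the left-hand side, with S4 double-bonded to C9, beside a nitrile oxide, the chain C8, N2, O5, in which C8 is triply bonded to N2, N2 bears a positive formal charge and O5 a negative one. The right-hand side of each is one neutral molecule with a ring of five atoms: C9, O5, N2, C8, S4. The ring has two bonds that the left-hand side lacks, C8-S4 and O5-C9. No atom pair is parted, but S4-C9 drops to a single bond, and C8-N2 is a double bond on the right-hand side. The changed group stands on C8: bromine in the bromo member, hydrogen in the hydrogen member. It sits directly on an atom whose bonds change, at the end of the chain on the left-hand side and on the ring carbon between N2 and S4 on the right-hand side.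

Neither kind of energy has structures of its own: structures and harmonic frequencies are those of B3LYP-D3(BJ)/def2-SVP; for both members the reaction energy is taken between the separate, relaxed molecules of the two sides, right-hand side less left-hand side; lower means more negative or less positive, and a lower member is named only where the two differ by more than 1.0 kcal/mol; the reaction energies compared come from the single level B3LYP-D3(BJ)/def2-SVP, for the gas phase; in the free energies the temperature is 298.15 K and each molecule is an ideal gas at 1 atm; a product that is one molecule has less free motion than the two reactants had, and only the free energy counts that loss of entropy.

In electronic energy the bromo member shows a reaction energy of -46.4 kcal/mol, the hydrogen member one of -40.7 kcal/mol: the bromo member is lower in reaction energy by 5.7 kcal/mol.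

In free energy, -30.0 kcal/mol is computed as the reaction energy of the bromo member, -24.3 kcal/mol as that of the hydrogen member: a difference of 5.7 kcal/mol, and the bromo member lies lower.

The hydrogen member's reaction energy less the bromo member's equals the energy of an exchange on paper, in which the hydrogen member's reaction runs forwards and the bromo member's backwards.

From electronic energy to free energy, +16.4 kcal/mol is the shift of the bromo member's reaction energy and +16.4 kcal/mol that of the hydrogen member's: the difference stays at +5.7 kcal/mol, the same to the tenth.

From 59 reactions of this class 83 pairs were formed and counted: a pair's difference changes by a median of 0.8 kcal/mol, against 16.4 kcal/mol for a reaction energy alone, both as sizes; in eight pairs out of ten the change is 1.0 kcal/mol or less; a lower member can be named in electronic energy in 55 pairs: in free energy the same member is lower in 53, the other in none, and the call is too close in 2; the pairs counted for the class include this pair.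

On a further pair from this class, take the difference in free energy to be its value in electronic energy: within 1.0 kcal/mol of that value eight times out of ten; the lower member stays the lower in 53 of 55 pairs that can be ranked; a difference changes by 0.8 kcal/mol in the median, a reaction energy on its own shifts by 16.4 kcal/mol: at least twice as much; whether the harmonic treatment is right in itself, these counts do not say.

In this pair the difference is the same to the tenth at both settings, within the rule's 1.0 kcal/mol; in electronic energy as in free energy, the lower reaction energy belongs to the bromo member.

How often such an estimate holds was counted on some computed cases of the class; for further cases it may hold less often.

On the same geometries the more reliable ωB97M-V/def2-TZVP gives electronic reaction energies of -54.4 kcal/mol for the bromo member and -47.3 kcal/mol for the hydrogen member.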